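Which bonds change between which atoms in the step `C[N+:5](C)([O-:3])[CH2:1][C:9]#[C:7]c1ccco1>>C[N:5](C)[O:3][C:7](c1ccco1)=[C:9]=[CH2:1]`, and what sits at those atoms? In the reactant, N5 carries a formal positive charge and bears two methyl groups, the oxygen O3 with its formal negative charge, and the methylene carbon C1. C1 is joined to the alkyne carbon C9, whose triple-bond partner C7 bears a furan ring, attached through the ring carbon next to the ring oxygen. As drawn, from left to right, this step is a [2,3] shift of propargylamine N-oxides to O-allenyl hydroxylamines. The new bond C7-O3 forms between the negatively charged oxygen and the alkyne carbon that bears the furan ring. C1-N5 breaks. C7-C9 drops to a double bond, and C9-C1 rises to a double bond. The product has C9 as the central carbon of an allene, with a terminal methylene at C1 and, at C7, the furan ring and the oxygen O3, which links C7 to N5. The product is drawn neutral, with neither of the formal charges of the reactant. Barriers are told in electronic energy, at B3LYP-D3(BJ)/def2-SVP; each barrier stands above the reactant at its lowest located minimum; the structures are the gas-phase ones throughout, and a solvent model is laid on them in single-point calculations. In a conductor-like polarizable continuum model of acetonitrile this step's barrier is 18.2 kcal/mol; in the SMD (solvation model based on density) continuum model of acetonitrile it is 16.7 kcal/mol: a change of -1.5 kcal/mol. Across the 36 steps counted in this class, the shifts centre on a median of -1.1 kcal/mol, with eight of ten inside -1.7 kcal/mol to -0.8 kcal/mol; this step belongs to those counted and lies within that span. If a further step of this class is in question, take 1.1 kcal/mol off its barrier in the conductor-like model of acetonitrile to estimate the one in the SMD model of acetonitrile, in most cases within 0.6 kcal/mol (so far does the span reach from its median); the margin speaks of the shift alone and leaves open whether either model is right; at 0.6 kcal/mol the margin is over half of the median's 1.1 kcal/mol: the rule says which way the barrier shifts rather than how far. Carried out on this step, the rule gives 18.2 kcal/mol less 1.1 kcal/mol, that is 17.1 kcal/mol; the barrier computed in the SMD model of acetonitrile is 16.7 kcal/mol; the two lie 0.4 kcal/mol apart, inside the margin; had nothing been taken off, 1.5 kcal/mol would lie between the two.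

How often such an estimate holds was counted on some computed cases of the class; for further cases it may hold less often.

On the same geometries the more reliable ωB97M-V/def2-TZVP puts this step's gas-phase barrier 10.2 kcal/mol higher than B3LYP-D3(BJ)/def2-SVP does.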